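I start with the bonds that must change in `CO[C:7]1=[N:4][C@H:9](c2ccccc2Cl)[CH2:5]1>>CO[C:7](/[N:4]=[CH:9]\c1ccccc1Cl)=[CH2:5]`. C5-C9 breaks. C5-C7 rises to a double bond. N4-C9 rises to a double bond. C7-N4 drops to a single bond.

I check the structures before going on. The ring as drawn has four atoms: C7, N4, C9 and C5. C7 carries the methoxy group. C9 carries the chlorophenyl group. C5 is a methylene carbon. In the product, C5 is a methylene end on C7, and N4 links C7 to C9. The ring is gone and an open chain remains.

As drawn, from left to right, this step is a four-electron ring opening of a 1-azetine.

Now I commit to one set of structures. The saddle point and the minima on both sides were optimised at B3LYP-D3(BJ)/def2-SVP, and each other level here is a single point on those geometries.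

What is open? How high is the barrier at the level of the geometry? What does each of the other two levels give for this same saddle point? What reaction energy belongs to each level? By how much does each single-point barrier differ from the barrier at the geometry's own level?

Barriers are counted from the reactant at its lowest located minimum; unless something else is named they are given in electronic energy, in the gas phase, at B3LYP-D3(BJ)/def2-SVP. For this ring opening, the calculation gives a barrier in electronic energy above the reactant at its lowest located minimum at B3LYP-D3(BJ)/def2-SVP in the gas phase that comes to 37.9 kcal/mol. Turning to the single points, I arrive at a barrier in electronic energy above the reactant at its lowest located minimum at PBE0-D3(BJ)/def2-TZVP//B3LYP-D3(BJ)/def2-SVP in the gas phase that comes to 41.0 kcal/mol. The remaining single point yields a barrier in electronic energy above the reactant at its lowest located minimum at ωB97M-V/def2-TZVP//B3LYP-D3(BJ)/def2-SVP in the gas phase that comes to 43.4 kcal/mol.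

Now the two ends of the step, the ring and the open chain. I begin with a reaction energy of 4.7 kcal/mol in electronic energy between the separate, relaxed molecules of the two sides at B3LYP-D3(BJ)/def2-SVP in the gas phase. Next stands a reaction energy of 10.4 kcal/mol in electronic energy between the separate, relaxed molecules of the two sides at PBE0-D3(BJ)/def2-TZVP//B3LYP-D3(BJ)/def2-SVP in the gas phase. Then comes a reaction energy of 10.8 kcal/mol in electronic energy between the separate, relaxed molecules of the two sides at ωB97M-V/def2-TZVP//B3LYP-D3(BJ)/def2-SVP in the gas phase.

That leaves the last question, and I keep the same order of levels. Going from B3LYP-D3(BJ)/def2-SVP to PBE0-D3(BJ)/def2-TZVP//B3LYP-D3(BJ)/def2-SVP, in electronic energy in the gas phase, raises the barrier, counted from the reactant at its lowest located minimum, by 3.1 kcal/mol. For the remaining level, going from B3LYP-D3(BJ)/def2-SVP to ωB97M-V/def2-TZVP//B3LYP-D3(BJ)/def2-SVP, in electronic energy in the gas phase, raises the barrier, counted from the reactant at its lowest located minimum, by 5.5 kcal/mol.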